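`CC[C:4](=[O:5])/[CH:1]=[C:7](/C)[O:6][C:2](=O)c1ccccn1`

You asked: when the acyl group in these enol esters hops from one oxygen to the other, how high is the barrier, and what goes along with it as the group on C2 is changed?

Let us begin with what sits around the reacting atoms, and take the 2-pyridyl member as our example: `CC[C:4](=[O:5])/[CH:1]=[C:7](/C)[O:6][C:2](=O)c1ccccn1>>CC/[C:4]([O:5][C:2](=O)c1ccccn1)=[CH:1]/[C:7](C)=[O:6]`. C2 is the carbonyl carbon of the ester group. It carries its own doubly bonded oxygen, the enol oxygen O6 and the group that varies. O6 sits on C7, and C7 also bears a methyl group. C1 bears one hydrogen and links C7 to C4, and C4 bears an ethyl group and the ketone oxygen O5. The labels stay the same in all five members, which makes it easy to compare them.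

Now read across the arrow. One bond forms and one breaks: O5-C2 forms, and O6-C2 breaks. In the same step the drawn double bonds shift: C4-C1 rises to a double bond, C7-O6 rises to a double bond, O5-C4 drops to a single bond and C1-C7 drops to a single bond. In the product `CC/[C:4](=[CH:1]/[C:7](C)=[O:6])[O:5][C:2](=O)c1ccccn1` the ester oxygen is O5 on C4, beside the ethyl group, and the ketone carbon is C7, holding O6 and the methyl group.

All five members share this skeleton and these bond changes. Only the group on C2 differs, and it stands directly on the carbon that takes up O5 and lets go of O6. As drawn, the five fall into three groups, according to the atom of that group bound to C2. In two members this atom is a ring carbon: the 2-pyridyl member, `CCC(=O)/C=C(/C)OC(=O)c1ccccn1`, with the ring nitrogen right beside that carbon, and the cyclopropyl member, `CCC(=O)/C=C(/C)OC(=O)C1CC1`. In two others it is a methylene carbon with one substituent: the cyano group in the cyanomethyl member, `CCC(=O)/C=C(/C)OC(=O)CC#N`, and the methoxy group in the methoxymethyl member, `CCC(=O)/C=C(/C)OC(=O)COC`. The trifluoromethyl member, `CCC(=O)/C=C(/C)OC(=O)C(F)(F)F`, stands alone, with three fluorines on that atom. Hold on to those three groups while we think about the barrier.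

What should such groups do to it, judging from the structures alone? The forecaster reasoned that the group on C2 would govern the barrier through the electrophilicity of C2 and through how well it would steady the flat carbonyl of the reactant. Groups that draw electron density from C2 should make it a better acceptor for O5, and they should also weaken O6-C2. Such groups would lower the barrier. The forecaster expected the lowest barrier from the trifluoromethyl group, and it expected the cyanomethyl group next. The methoxymethyl group should withdraw only weakly and should land in the middle. Groups that conjugate with the carbonyl or donate into it should steady the flat reactant, and they should give up that help as C2 turns partly tetrahedral. The forecaster judged that the 2-pyridyl ring would pay this cost, and that its ring nitrogen would offset part of it. The 2-pyridyl member would then sit above the methoxymethyl member and below the top. The forecaster reasoned that the cyclopropyl group would donate through its bent ring bonds, and it expected the highest barrier there.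

Before we look at any energy, we need one convention: unless something else is named, an energy here is an electronic energy at ωB97M-V/def2-TZVP on geometries from B3LYP-D3(BJ)/def2-SVP in the gas phase, and a barrier is counted from the reactant at its lowest located minimum.

Now the barriers. The blind forecast that the barriers would rise in the order the trifluoromethyl member, the cyanomethyl member, the methoxymethyl member, the 2-pyridyl member and the cyclopropyl member does not hold: in rising order of the barrier in electronic energy above the reactant at its lowest located minimum at ωB97M-V/def2-TZVP//B3LYP-D3(BJ)/def2-SVP in the gas phase: the trifluoromethyl member, 9.1 kcal/mol; the cyanomethyl member, 11.8 kcal/mol; the 2-pyridyl member, 14.0 kcal/mol; the cyclopropyl member, 15.5 kcal/mol, and the methoxymethyl member, 15.6 kcal/mol, about the same. The five barriers span a range of 6.5 kcal/mol between the lowest and the highest value of the barrier in electronic energy above the reactant at its lowest located minimum at ωB97M-V/def2-TZVP//B3LYP-D3(BJ)/def2-SVP in the gas phase in the series.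

Which other quantity moves along with those barriers? Take the energy of the step itself, the gap between the two sides of the arrow. In rising order of the reaction energy in electronic energy between the separate, relaxed molecules of the two sides at ωB97M-V/def2-TZVP//B3LYP-D3(BJ)/def2-SVP in the gas phase: the 2-pyridyl member, 0.2 kcal/mol, and the cyclopropyl member, 0.3 kcal/mol, and the trifluoromethyl member, 0.3 kcal/mol, and the cyanomethyl member, 0.4 kcal/mol, and the methoxymethyl member, 0.5 kcal/mol, about the same.

The second quantity lies at the transition state, in the two bonds on C2. For that we need another convention: bond orders are Wiberg bond orders in the IAO basis, at B3LYP-D3(BJ)/def2-SVP. The transition state is central in all five members. Let us go through the bonds group by group. Begin with the nitrogen-bearing ring: O5-C2 has made 53% of its change in bond order at the transition state of the 2-pyridyl member, and O6-C2 has made 47% of its change in bond order. With the cyano group in place, O5-C2 has made 54% of its change in bond order at the transition state of the cyanomethyl member, and O6-C2 has made 46% of its change in bond order. The three fluorines come next: O5-C2 has made 55% of its change in bond order at the transition state of the trifluoromethyl member, and O6-C2 has made 44% of its change in bond order. Then the methoxy group: at the transition state of the methoxymethyl member, O5-C2 and O6-C2 are about equally far along, and O5-C2 has made 50% of its change in bond order at the transition state of the methoxymethyl member. The three-membered ring remains: at the transition state of the cyclopropyl member, O6-C2 and O5-C2 are about equally far along, and O6-C2 has made 50% of its change in bond order at the transition state of the cyclopropyl member.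

The last quantity is the synchronicity, one number for how evenly the bonds change at each saddle point. Three of the transition states carry a synchronicity of 0.90 at the transition state of the trifluoromethyl member, a synchronicity of 0.92 at the transition state of the cyanomethyl member and a synchronicity of 0.94 at the transition state of the 2-pyridyl member. The remaining two carry a synchronicity of 0.99 at the transition state of the cyclopropyl member and a synchronicity of 1.00 at the transition state of the methoxymethyl member.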